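For the step `[H]/N=C\[N+:5](C)([O-:2])[CH3:8]>>[H]/N=C\[N:5](C)[O:2][CH3:8]`, which bonds change, what sits at the reacting atoms, and what barrier does the calculation give? C8-O2 has to be made and C8-N5 has to be broken. This step is classed by the bonds that change in it: a carbon-oxygen bond forms and a carbon-nitrogen bond breaks; the other members are steps that start from one molecule, taken from a public data set and computed anew, that share this pattern. For the class it counts which bonds change and which of them share an atom, nothing else in the molecule; no member has more than 10 non-hydrogen atoms. The reacting atoms are N5, O2 and C8, and both bonds are single bonds as drawn. In the reactant N5 has four neighbours: the oxygen O2, the methyl carbon C8, a second methyl carbon, and a carbon that carries one hydrogen and a double bond to a nitrogen with a hydrogen of its own. N5 is drawn with a formal positive charge and O2, whose one neighbour is N5, with a formal negative charge. C8 is a methyl carbon with three hydrogens, and C8-N5 is its one bond to a heavy atom. The product carries no formal charges: the new bond C8-O2 gives a methoxy group on N5, O2 now has the two neighbours N5 and C8, and N5 now has three neighbours. Geometries from B3LYP-D3(BJ)/def2-SVP; on them electronic energies in the gas phase, barriers from the minimum at the reactant end of the path. 54.6 kcal/mol at B3LYP-D3(BJ)/def2-SVP, 56.7 kcal/mol at ωB97M-V/def2-TZVP: this step's barrier moves by +2.1 kcal/mol between the two. That move has a median of +0.6 kcal/mol in its class (145 steps computed alike) and runs from -2.4 kcal/mol to +2.8 kcal/mol in eight of ten: this step lies inside that span. The class moves by +0.6 kcal/mol in the median, by less than its allowance; on a single step the median may help or not; for a next step of this class computed alike, add the class's median to its barrier at B3LYP-D3(BJ)/def2-SVP and allow 3.0 kcal/mol either way for the barrier at ωB97M-V/def2-TZVP: it held in eight of ten or more of these steps. If nothing is added, this step's barrier at B3LYP-D3(BJ)/def2-SVP is 2.1 kcal/mol off the one at ωB97M-V/def2-TZVP; once the median is added the distance is 1.5 kcal/mol (the sum: 55.2 kcal/mol): within the allowance. The 145 steps counted include this step.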